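How high is the barrier when a manganese hydride meets an aryl ketone? The drawing sets out the step: `CC[C:1](c1ccc(OCCc2c[nH]cn2)cc1)=[O:5].[MnH:3]<-1<-2(<-[C-]#[O+])(<-[C-]#[O+])<-[P:6](C)(C)CC[NH:8]1CC[P:7]2(C)C>>CC[C@H:1](c1ccc(OCCc2c[nH]cn2)cc1)[O-:5].[Mn+:3]<-1<-2(<-[C-]#[O+])(<-[P:6](CC[NH:8]1CC[P:7]2(C)C)(C)C)<-[C-]#[O+]`. The step is the shift of a hydride from a pincer complex of manganese to a carbonyl group, as far as the ion pair. An arrow in the drawing is a bond whose two electrons come from the ligand. The geometries and energies were computed with OrbMol v2, a neural network potential. In the starting complex Mn3 holds two carbon monoxide ligands and an amine pincer with two dimethylphosphino arms. Ethylene bridges tie N8 to P6 and to P7, N8 carries H8, and H3 sits on the metal as the hydride. The ketone partner has O5 on C1, and C1 also bears an ethyl group and a benzene ring. That ring carries an imidazolylethoxy group para to C1, and this group stays untouched in the drawing. As drawn, C1-H3 forms while Mn3-H3 breaks. The end of the drawing shows C1 as a stereocentre bearing the former H3, O5, the ethyl group and the aryl ring, with a negative charge on O5 and a positive charge on Mn3.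

The drawing leaves several matters open. What spin does the complex carry? Do the two drawn molecules start apart or together? How far along are the moving atoms at the top of the path? Does H8 stay on N8, and do the ions separate? Does H3 lose all contact with Mn3?

The complex was treated as a singlet at all three points. At the start the two molecules form one complex. For the moving hydrogen, at the saddle point C1-H3 reads 1.65 Å, and Mn3-H3 is 1.72 Å at the saddle point. In the carbonyl group, at the transition state O5-C1 comes to 1.25 Å. At the nitrogen end, O5···H8 is 1.75 Å at the transition state, and N8-H8 is 1.03 Å in the transition structure. Around the metal, Mn3-N8 is 2.14 Å at the transition state, and Mn3-P6 is 2.25 Å in the transition structure. Mn3-P7 stands at 2.27 Å in the transition state. At the end H8 is still on N8 and holds O5, and the two ions lie together as a pair. The drawing leaves it out, but at the end H3 is still held by Mn3 as well. No bond lengths are given for the start and the end, as too few were checked.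

The energies come last. OrbMol v2 was fitted to ωB97M-V/def2-TZVPD; a small network trained at that level on similar steps corrected its electronic energies. Zero-point energy is not part of the electronic energies, while a hydrogen moves in this step. Barriers count from the first minimum, as gas-phase electronic energy. The step carries an activation barrier of 9.8 kcal/mol. The barrier starts from one arrangement and conformer of the partners, and a lower one may exist. The step ends 4.9 kcal/mol above its start, with an activation barrier of 4.9 kcal/mol for the way back. The remaining steps of the cycle were not computed.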